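`C[C:4]([CH3:10])=[CH:7][N-:1][N+:2]#[C:8]c1ccc(F)cc1`

Student: Where does the moving hydrogen stand at the top of the climb in this step?

Tutor: Is H10, at the saddle point, closer to the carbon it leaves or to the carbon it reaches? Take the drawing as your starting point: `C[C:4]([CH3:10])=[CH:7][N-:1][N+:2]#[C:8]c1ccc(F)cc1>>C[C:4](=[CH2:10])/[CH:7]=[N:1]\[N:2]=[CH:8]\c1ccc(F)cc1`. As drawn, from left to right, this step is a [1,6] shift of hydrogen from a methyl group, cis to the dipole on the far carbon of the vinyl group, to the nitrile carbon of an N-vinyl nitrile imine, giving an azine. This shift is one of two rival steps of this nitrile imine, and this calculation does not show it to beat the other, ring closure to a 4H-pyrazole. A word on terms: by bond order is meant the Wiberg bond order in the IAO basis, by charge the IAO charge, at B3LYP-D3(BJ)/def2-SVP.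

Now read the two sides atom by atom. In the reactant C4 carries two methyl groups and is joined by a double bond to C7. C7 stands on the negatively charged N1, N1 on the positively charged N2, and N2 is triply bonded to C8, which bears the fluorophenyl ring. H10 sits on C10, one of those methyl carbons. In the product the former H10 stands on C8, so the H10-C8 bond forms and the H10-C10 bond breaks. The chain between them reorganises as well: C10-C4 rises to a double bond, C7-N1 rises to a double bond, C4-C7 drops to a single bond, and N2-C8 drops from a triple to a double bond.

That leaves some things to work out. How far has each bond to H10 come at the saddle point? Has the chain kept pace? What charge does H10 carry on the way? And how high is the climb?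

Start from the ends of the path, where the calculation has H10-C10 measuring 1.11 Å at the reactant end of the path and H10-C8 measuring 1.10 Å at the product end of the path. Now to the question we began with: H10-C10 at the transition state, 1.34 Å, is shorter than H10-C8, 1.38 Å. The optimised structure carries an H10-C10 bond order of 0.50 at the transition state and an H10-C8 bond order of 0.43. Set against the two ends of the path, H10-C10 has covered 48% of the way to its product bond order, and H10-C8 has covered 46% of the way to its product bond order. At the transition state, H10-C10 and H10-C8 are about equally far along, with a synchronicity of 0.98 at the transition state. The saddle point is central, and the path has a single stage.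

Turn to the chain. The same structure has a C10-C4 bond order of 1.27 at the transition state, a C7-N1 bond order of 1.32 and a C4-C7 bond order of 1.49.

What about the charge on the travelling atom? The calculation places 0.13 e on H10 at the reactant end of the path, next to 0.12 e on H10 at the transition state.

Now for the height. Energies are given in electronic energy at ωB97M-V/def2-TZVP//B3LYP-D3(BJ)/def2-SVP in the gas phase and a barrier is counted from the reactant at its lowest located minimum, unless something else is named. For this step the calculation arrives at a 21.2 kcal/mol barrier above the reactant at its lowest located minimum, in electronic energy at ωB97M-V/def2-TZVP//B3LYP-D3(BJ)/def2-SVP in the gas phase. And where does the path end? The step closes with a reaction energy that comes to -31.0 kcal/mol between the reactant and the product, each at its lowest located minimum, in electronic energy at ωB97M-V/def2-TZVP//B3LYP-D3(BJ)/def2-SVP in the gas phase.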